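Here is the step, read for the groups that sit on and next to the reacting atoms: `C[SiH:7](C)[CH2:9][C:2](c1ccccc1F)=[O:4]>>C[SiH:7](C)[O:4][C:2](c1ccccc1F)=[CH2:9]`. The step drawn here, read from left to right, is a 1,3-shift of a silyl group from carbon to oxygen.

The starting material, `C[SiH:7](C)[CH2:9][C:2](=[O:4])c1ccccc1F`, is a ketone with a silyl group on the carbon beside the carbonyl. Si7 carries two methyl groups and one hydrogen, and its fourth bond goes to C9. C9 is a methylene carbon with two hydrogens of its own, and it links the silicon to the carbonyl carbon C2. C2 has a double bond to O4 and a single bond to an aromatic ring. That ring bears one fluorine, on the ring carbon right beside the one attached to C2. O4 has C2 as its one partner in the drawing. The four reacting atoms therefore form an open chain, Si7, C9, C2, O4, with silicon at one end and oxygen at the other. Neither side of the arrow carries a formal charge.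

Four bonds change. Si7-C9 breaks and Si7-O4 forms, so the silicon exchanges its carbon partner for the oxygen. C2-O4 drops to a single bond, and C9-C2 rises to a double bond. The two methyl groups and the hydrogen on silicon stay in place, as do the aromatic ring and its fluorine.

The product, `[CH2:9]=[C:2]([O:4][SiH:7](C)C)c1ccccc1F`, is a silyl enol ether. New in it are the silicon-oxygen link, which leaves O4 bonded to both Si7 and C2, and the carbon-carbon double bond. C9 is now a terminal methylene end, and C2 bears the oxygen and the aromatic ring.

Electronic energies in the gas phase, barriers from the reactant at its lowest located minimum; both levels on geometries from B3LYP-D3(BJ)/def2-SVP. The barrier of this step: 29.3 kcal/mol at M06-2X/def2-TZVP; 28.8 kcal/mol at ωB97M-V/def2-TZVP; the move, -0.5 kcal/mol. Of its class 83 steps are computed alike: for them that move has a median of -0.6 kcal/mol, and eight of ten lie between -0.9 kcal/mol and -0.4 kcal/mol: this step lies inside that span. What to allow for on a next step of this class computed alike: 0.3 kcal/mol around the barrier at M06-2X/def2-TZVP with the class's median added, as in eight of ten or more of these steps. This step's own sum, 28.7 kcal/mol, misses its barrier at ωB97M-V/def2-TZVP by 0.1 kcal/mol: within the allowance; without the median added the miss is 0.5 kcal/mol; this step is one of the 83 steps counted.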